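The diene `[CH2:8]=[CH:7]/[CH:1]=[CH:5]/OC(C)=O` carries an acetoxy group on its terminal carbon C5, while its other terminus, C8, is an unsubstituted methylene end. In the partner `O=C/[CH:2]=[CH:9]/Cl` the aldehyde group sits on C2 and the chlorine on C9. The drawn product `CC(=O)O[C@H:5]1[CH:1]=[CH:7][CH2:8][C@@H:9](Cl)[C@@H:2]1C=O` requires two new bonds: C5-C2 forms and C8-C9 forms, so a cyclohexene ring closes. Within the diene, C8-C7 drops to a single bond and C1-C5 drops to a single bond, C7-C1 rises to a double bond, and C9-C2 drops to a single bond. The path considered is the exo one, with the aldehyde carbonyl s-cis to the C9-C2 double bond, and the reacting atoms form a ring of six at the saddle point.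

The forecaster reasoned that the acetoxy group would raise the highest occupied orbital of the diene and that the aldehyde would lower the lowest unoccupied orbital of its partner. It expected the exo approach to forgo a stabilisation available to the endo one, and it expected the chlorine to offer no real activation. The forecaster argued that the product side should lie well below the reactants, since two pi bonds would be traded for two sigma bonds.

A convention is needed before any value is quoted: energies are given in electronic energy at ωB97M-V/def2-TZVP//B3LYP-D3(BJ)/def2-SVP in the gas phase, unless something else is named, and a barrier is counted from the separated molecules. For this saddle point the calculation finds a 17.4 kcal/mol barrier in electronic energy above the separated molecules at ωB97M-V/def2-TZVP//B3LYP-D3(BJ)/def2-SVP in the gas phase. On the height of the climb, the blind forecast of 19.0 kcal/mol for the barrier in electronic energy above the separated molecules at ωB97M-V/def2-TZVP//B3LYP-D3(BJ)/def2-SVP in the gas phase came out 1.6 kcal/mol too high, which counts as a hit. The overall energy change appears as a reaction energy in electronic energy between the separate, relaxed molecules of the two sides at ωB97M-V/def2-TZVP//B3LYP-D3(BJ)/def2-SVP in the gas phase that comes to -45.9 kcal/mol. The blind forecast of -38.0 kcal/mol for the reaction energy in electronic energy between the separate, relaxed molecules of the two sides at ωB97M-V/def2-TZVP//B3LYP-D3(BJ)/def2-SVP in the gas phase came out 7.9 kcal/mol too high.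

The same saddle point can also be referred to the complex that the two molecules form on meeting, and this zero yields a 20.4 kcal/mol barrier in electronic energy above the complex of the two partners at ωB97M-V/def2-TZVP//B3LYP-D3(BJ)/def2-SVP in the gas phase.

The level of theory is the next variable. On the geometries optimised at B3LYP-D3(BJ)/def2-SVP, the saddle point's and those of the minima on both sides, the barrier in electronic energy above the separated molecules in the gas phase comes to 9.7 kcal/mol at B3LYP-D3(BJ)/def2-SVP, 12.3 kcal/mol at PBE0-D3(BJ)/def2-TZVP, 14.0 kcal/mol at ωB97X-D/def2-SVP, 18.8 kcal/mol at ωB97X-D/def2-TZVP and 17.4 kcal/mol at ωB97M-V/def2-TZVP. Taken singly against the level of the geometries, set against B3LYP-D3(BJ)/def2-SVP, PBE0-D3(BJ)/def2-TZVP//B3LYP-D3(BJ)/def2-SVP raises the barrier, counted from the separated molecules, by 2.5 kcal/mol, both in electronic energy in the gas phase. Within the double-zeta basis, set against B3LYP-D3(BJ)/def2-SVP, ωB97X-D/def2-SVP//B3LYP-D3(BJ)/def2-SVP raises the barrier, counted from the separated molecules, by 4.3 kcal/mol, both in electronic energy in the gas phase. With the triple-zeta basis, set against B3LYP-D3(BJ)/def2-SVP, ωB97X-D/def2-TZVP//B3LYP-D3(BJ)/def2-SVP raises the barrier, counted from the separated molecules, by 9.0 kcal/mol, both in electronic energy in the gas phase.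

The medium comes last. For acetonitrile, going from the gas phase to the SMD (solvation model based on density) continuum model of acetonitrile at B3LYP-D3(BJ)/def2-SVP, in electronic energy, moves the barrier, counted from the separated molecules, by 0.3 kcal/mol, which counts as about the same. For toluene, going from the gas phase to the SMD (solvation model based on density) continuum model of toluene at B3LYP-D3(BJ)/def2-SVP, in electronic energy, moves the barrier, counted from the separated molecules, by 0.4 kcal/mol, which counts as about the same.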